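`C=CC[N:7]=[N+:2]=[N-:3].c1cc(C[C:5]#[CH:1])co1>>C=CC[n:7]1[n:2][n:3][cH:1][c:5]1Cc1ccoc1`

`C=CC[N:7]=[N+:2]=[N-:3].FC(F)(F)OC[C:5]#[CH:1]>>C=CC[n:7]1[n:2][n:3][cH:1][c:5]1COC(F)(F)F`

Taken from left to right as drawn, the one reaction is a 1,3-dipolar cycloaddition of an azide to an alkyne and so is the other.

Notes to self. One change between the two structures: the 3-furyl member carries a 3-furyl group where the trifluoromethoxy member carries a trifluoromethoxy group. The left-hand side of each reaction holds two molecules. One is allyl azide, the same in both members: a chain N7, N2, N3 with the allyl group on N7, a formal plus charge on N2 and a formal minus charge on N3. The other is a terminal alkyne with a triple bond C5-C1; C1 bears hydrogen and C5 bears a methylene carbon. The right-hand side of each reaction holds one molecule, a triazole, with a ring of five atoms: N7, N2, N3, C1, C5. New on the right in both members: N7-C5 and N3-C1, the two bonds that close the ring. Gone: the triple bond C5-C1, the azide's chain of double bonds and its formal charges; those atoms stay linked, now as ring bonds. On each side the changed group stands on the methylene carbon, and that carbon stands on C5, which puts the group further off, one atom removed from C5. The methylene carbon is bonded to a ring carbon of the furan in the 3-furyl member and to the oxygen in the trifluoromethoxy member.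

The four numbers rest on the structures optimised at B3LYP-D3(BJ)/def2-SVP; for both members the reaction energy is taken between the separate, relaxed molecules of the two sides, right-hand side less left-hand side; two reaction energies within 1.0 kcal/mol of each other are too close to call; otherwise the more negative one is named as the lower; only the level changes; the reaction energies stay electronic and in the gas phase.

Taken at B3LYP-D3(BJ)/def2-SVP, the reaction energy is -78.1 kcal/mol in the 3-furyl member's case and -79.4 kcal/mol in the trifluoromethoxy member's; the two differ by 1.3 kcal/mol, with the trifluoromethoxy member the lower.

The reaction energies at ωB97M-V/def2-TZVP are -77.3 kcal/mol (the 3-furyl member) and -78.4 kcal/mol (the trifluoromethoxy member); the two differ by 1.1 kcal/mol, with the trifluoromethoxy member the lower.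

Run the trifluoromethoxy member's reaction forwards and the 3-furyl member's backwards, on paper: the energy of that exchange is the trifluoromethoxy member's reaction energy less the 3-furyl member's.

The 3-furyl member's reaction energy shifts by +0.8 kcal/mol between B3LYP-D3(BJ)/def2-SVP and ωB97M-V/def2-TZVP; the trifluoromethoxy member's shifts by +1.0 kcal/mol: the difference goes from -1.3 kcal/mol to -1.1 kcal/mol, a change of 0.2 kcal/mol.

For this class the count runs over 420 pairs, which draw on 327 reactions: the median shift of a reaction energy is 0.6 kcal/mol in size, the median change of a difference 0.4 kcal/mol; eight in ten differences change by 0.8 kcal/mol or less; of 264 pairs with a lower member at B3LYP-D3(BJ)/def2-SVP, that member is still the lower at ωB97M-V/def2-TZVP in 237, the other one in none, and the call is too close in 27; this pair is part of that count.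

For a pair of the class that was not counted, the difference at ωB97M-V/def2-TZVP can be put equal to the one at B3LYP-D3(BJ)/def2-SVP, a rule that is off by 0.8 kcal/mol or less eight times out of ten; the lower member stays the lower in 237 of 264 pairs that can be ranked; single reaction energies are shifted more, but less than twice as much: 0.6 kcal/mol against 0.4 kcal/mol in the median; the counts compare one setting with the other and give no verdict on either level.

This pair's own difference changes by 0.2 kcal/mol between the two settings, within the rule's 0.8 kcal/mol; the ranking is the same both times: the trifluoromethoxy member lies lower at B3LYP-D3(BJ)/def2-SVP and at ωB97M-V/def2-TZVP.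

How often such an estimate holds was counted on some computed cases of the class; for further cases it may hold less often.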